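We put the step on the board with its bonds in view: `[Rh+2:5]<-1<-2<-3<-4(<-[c]5(C)[c]4(C)[c]3(C)[c]2([c-]15C)C)(<-[n:1]1c(=O)c2c(n(C(C)C)c1-c1[cH:3]cccc1)ccc(OC)c2)[O:4]C(=[O:2])C>>[Rh+2:5]<-1<-2<-3<-4<-5([c:3]6ccccc6-c6[n:1]5c(c5cc(ccc5n6C(C)C)OC)=O)(<-[O:4]=C(C)[OH:2])<-[c]5([c-]1(C)[c]4(C)[c]2(C)[c]35C)C`. As drawn, Rh5-C3 and H3-O2 form, and C3-H3 breaks. What happens here is a carbon-hydrogen cleavage at rhodium in which a bound carboxylate takes the hydrogen. At the start Rh5 carries pentamethylcyclopentadienyl and acetate. Energies and geometries rest on OrbMol v2, a neural network potential. The whole is a singly charged cation, computed without a counterion.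

Now we read the drawing atom by atom. Rhodium also carries N1, a ring nitrogen of a quinazolinone. That six-membered ring has a carbonyl group beside N1 and is fused to a benzene ring bearing a methoxy group. Its second ring nitrogen carries an isopropyl group, and the carbon between the two nitrogens carries a phenyl ring. An ortho carbon of that phenyl ring is C3, and it holds H3. The acetate sits on rhodium through O4, while O2 is its carbonyl oxygen, the atom that receives H3. Once C3 joins rhodium, a five-membered ring appears, running through Rh5, N1, the carbon between the nitrogens, the phenyl ipso carbon and C3. After the step, acetic acid stays on rhodium through its carbonyl oxygen O4, with the former H3 on O2.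

The drawing leaves us with questions. How far has the metal reached toward C3 when the system passes the saddle point? Rh5-C3 comes to 2.26 Å at the saddle, against 2.75 Å before the step and 2.05 Å after the step. Where does H3 sit on its way from carbon to oxygen? C3-H3 passes from 1.08 Å before the step to 1.35 Å at the saddle point. H3-O2 is 1.29 Å at the saddle point and 0.98 Å after the step. How straight is its path between the two heavy atoms? The angle C3-H3-O2 is 164° at the saddle point. What happens to the bonds that persist through the step? Rh5-O4 moves from 2.05 Å through 2.11 Å at the transition state to 2.19 Å. Rh5-N1 goes from 2.11 Å through 2.11 Å at the saddle point to 2.09 Å. How do the ligands lie around rhodium as C3 arrives? At the saddle point the angle O4-Rh5-C3 comes to 99°. The angle N1-Rh5-C3 runs from 77° at the saddle to 78° after the step.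

What does the step cost, and where does it end? Before we read the energies, we write the terms beside them. OrbMol v2 aims to copy ωB97M-V/def2-TZVPD, and a small network taught at that level on like steps corrected its electronic energies. Electronic energies hold no zero-point energy, and a hydrogen moves in this step. The barrier starts from the form with one free carboxylate arm, not from the chelate. Barriers start from the starting form, as gas-phase electronic energy. The step takes a climb of 12.5 kcal/mol to the saddle point. The path was followed from one starting conformer. The end lies at 0.4 kcal/mol against the start, which counts as level. The earlier and later steps of the cycle were not computed.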